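`CO[Si](OC)(OC)[C:4]([O:9][CH2:6][CH:3]=[CH2:2])=[CH2:1]`

Take the reactant as you see it drawn. C4 carries the trimethoxysilyl group, and it is joined to the methylene end C1 by a double bond and to O9 by a single bond. What sits on O9? An allyl group: C6 is its methylene, C3 its inner carbon and C2 its terminal methylene, with a double bond between C3 and C2. The step as drawn is `CO[Si](OC)(OC)[C:4]([O:9][CH2:6][CH:3]=[CH2:2])=[CH2:1]>>CO[Si](OC)(OC)[C:4](=[O:9])[CH2:1][CH2:2][CH:3]=[CH2:6]`.

Now compare the two sides, and you can name the changes yourself. C1-C2 forms and O9-C6 breaks. C4-O9 rises to a double bond, and so does C6-C3. C1-C4 drops to a single bond, and C3-C2 drops to a single bond. The trimethoxysilyl group stays on C4 throughout. As drawn, from left to right, this step is a Claisen-type [3,3]-sigmatropic rearrangement of an allyl vinyl or allyl aryl ether, sulfide or amine.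

The saddle point and the minima on both sides were optimised at B3LYP-D3(BJ)/def2-SVP in the gas phase, and every other level here is a single point on those geometries. At the saddle point the reacting atoms form a ring of six atoms, in a chair shape.

So you have two open questions. How high is the barrier, and how far does that number differ from level to level? Unless the sentence names something else, read every energy as electronic energy at B3LYP-D3(BJ)/def2-SVP in the gas phase and every barrier as measured from the reactant at its lowest located minimum.

Begin with the shifts, taking the other levels one at a time. In the calculation, going from B3LYP-D3(BJ)/def2-SVP to M06-2X/def2-TZVP//B3LYP-D3(BJ)/def2-SVP, in electronic energy in the gas phase, raises the barrier, counted from the reactant at its lowest located minimum, by 7.9 kcal/mol. Next, going from B3LYP-D3(BJ)/def2-SVP to PBE0-D3(BJ)/def2-SVP//B3LYP-D3(BJ)/def2-SVP, in electronic energy in the gas phase, raises the barrier, counted from the reactant at its lowest located minimum, by 3.0 kcal/mol. And the third level? Going from B3LYP-D3(BJ)/def2-SVP to ωB97X-D/6-311+G(d,p)//B3LYP-D3(BJ)/def2-SVP, in electronic energy in the gas phase, raises the barrier, counted from the reactant at its lowest located minimum, by 5.3 kcal/mol.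

What, then, are the barriers themselves? On the geometries optimised at B3LYP-D3(BJ)/def2-SVP, the saddle point's and those of the minima on both sides, the barrier in electronic energy above the reactant at its lowest located minimum in the gas phase comes to 27.3 kcal/mol at B3LYP-D3(BJ)/def2-SVP, 35.2 kcal/mol at M06-2X/def2-TZVP, 30.3 kcal/mol at PBE0-D3(BJ)/def2-SVP and 32.6 kcal/mol at ωB97X-D/6-311+G(d,p).

And what about the energy of the whole step, from one end to the other? You start with a reaction energy of -14.6 kcal/mol at B3LYP-D3(BJ)/def2-SVP in the gas phase, in electronic energy, between the reactant and the product, each at its lowest located minimum. Then comes a reaction energy of -11.7 kcal/mol at M06-2X/def2-TZVP//B3LYP-D3(BJ)/def2-SVP in the gas phase, in electronic energy, between the reactant and the product, each at its lowest located minimum. Next stands a reaction energy of -15.2 kcal/mol at PBE0-D3(BJ)/def2-SVP//B3LYP-D3(BJ)/def2-SVP in the gas phase, in electronic energy, between the reactant and the product, each at its lowest located minimum. The remaining level gives a reaction energy of -17.0 kcal/mol at ωB97X-D/6-311+G(d,p)//B3LYP-D3(BJ)/def2-SVP in the gas phase, in electronic energy, between the reactant and the product, each at its lowest located minimum.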